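Question: for the addition of `N#C[C:5]#[C:2]C#N` to `[CH2:8]=[CH:9][C:4](=[CH2:6])[Si](C)(C)C`, state what "the barrier" amounts to in each kind of energy and from each starting point of the count.

The bonds change within a ring of six atoms: C4, C9, C8, C5, C2 and C6. In the labelled reaction `C[Si](C)(C)[C:4]([CH:9]=[CH2:8])=[CH2:6].N#C[C:5]#[C:2]C#N>>C[Si](C)(C)[C:4]1=[CH:9][CH2:8][C:5](C#N)=[C:2](C#N)[CH2:6]1`, C8-C5 forms and C6-C2 forms, which joins the two methylene ends of the silyl-bearing partner to the two central carbons of the partner with the cyano groups. C8-C9 drops to a single bond and C4-C6 drops to a single bond, while C9-C4 rises to a double bond. The triple bond C5-C2 is drawn as a double bond in the product `C[Si](C)(C)C1=CCC(C#N)=C(C#N)C1`. All of this passes through one saddle point. How high does it lie, and against what is the height taken?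

A convention is needed before any number: the level is ωB97M-V/def2-TZVP//B3LYP-D3(BJ)/def2-SVP in the gas phase and the energies are given in electronic energy, unless something else is named; a barrier is counted from the separated molecules. On that footing the calculation finds a 13.4 kcal/mol barrier in electronic energy above the separated molecules at ωB97M-V/def2-TZVP//B3LYP-D3(BJ)/def2-SVP in the gas phase.

What does each further kind of energy do to this value? With the vibrational ground level included, the saddle point stands at a 14.2 kcal/mol barrier in electronic energy with zero-point energy above the separated molecules at ωB97M-V/def2-TZVP//B3LYP-D3(BJ)/def2-SVP in the gas phase. The enthalpy of activation is the enthalpy of the transition state, meaning its electronic energy with zero-point and thermal terms, counted against that of the chosen starting point. Its computed value here is a 13.7 kcal/mol barrier in enthalpy above the separated molecules at ωB97M-V/def2-TZVP//B3LYP-D3(BJ)/def2-SVP in the gas phase. The step to free energy comes next, and it yields a 24.6 kcal/mol barrier in free energy (harmonic, 1 atm) above the separated molecules at ωB97M-V/def2-TZVP//B3LYP-D3(BJ)/def2-SVP in the gas phase. How are the softest vibrations handled? With the other treatment of them the result is a 25.8 kcal/mol barrier in free energy (low modes after Grimme, 1 atm) above the separated molecules at ωB97M-V/def2-TZVP//B3LYP-D3(BJ)/def2-SVP in the gas phase. Which standard state is meant? Back in the harmonic treatment, the other standard state leads to a 22.7 kcal/mol barrier in free energy (harmonic, 1 M) above the separated molecules at ωB97M-V/def2-TZVP//B3LYP-D3(BJ)/def2-SVP in the gas phase.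

From where is the count taken? The two partners can meet in a complex ahead of the saddle point, and that complex is a second zero. Taken from it, the same saddle point has a 17.1 kcal/mol barrier in electronic energy above the complex of the two partners at ωB97M-V/def2-TZVP//B3LYP-D3(BJ)/def2-SVP in the gas phase. In free energy this second zero gives a 19.6 kcal/mol barrier in free energy (harmonic, 1 M) above the complex of the two partners at ωB97M-V/def2-TZVP//B3LYP-D3(BJ)/def2-SVP in the gas phase. How far apart do the two zeros lie at the level of the geometry? There, counted from the complex of the two partners the barrier in electronic energy at B3LYP-D3(BJ)/def2-SVP in the gas phase is 5.2 kcal/mol higher than counted from the separated molecules. One caution: in a basis of this size each partner borrows the other's basis functions once the two are close, which lowers the complex and the transition state by a few kcal/mol against the separated molecules (basis-set superposition).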